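Look at the two molecules before you think about any energy. The first is `C=C[C:6]#[N+:8][O-:5]`: a carbon, C6, triply bonded to a positively charged nitrogen, N8, which carries the negatively charged oxygen O5. A vinyl group sits on C6. The second is `COC[CH:4]=[CH2:3]`: a terminal double bond from C4 to C3, where C3 is a bare methylene end and C4 bears a methoxymethyl group. What has to happen to reach `C=C[C:6]1=[N:8][O:5][CH2:3][C@@H:4]1COC`? C6-C4 forms and O5-C3 forms, so a ring closes. C6-N8 drops to a double bond, and C4-C3 drops to a single bond. At the transition state the reacting atoms form a ring of five atoms.

Now you ask: how high is the barrier? That question hides several others. In which kind of energy do you quote it, and from which starting point do you count? One convention has to be fixed at the outset: what follows is electronic energy at ωB97M-V/def2-TZVP on geometries from B3LYP-D3(BJ)/def2-SVP in the gas phase wherever nothing else is named, with each barrier counted from the separated molecules. For this saddle point the calculation finds a barrier of 13.9 kcal/mol in electronic energy above the separated molecules at ωB97M-V/def2-TZVP//B3LYP-D3(BJ)/def2-SVP in the gas phase.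

Walk through the kinds of energy one at a time. What does the zero-point energy do? With it you get a barrier of 15.1 kcal/mol in electronic energy with zero-point energy above the separated molecules at ωB97M-V/def2-TZVP//B3LYP-D3(BJ)/def2-SVP in the gas phase. The enthalpy comes next, and there you read a barrier of 14.4 kcal/mol in enthalpy above the separated molecules at ωB97M-V/def2-TZVP//B3LYP-D3(BJ)/def2-SVP in the gas phase. And the free energy? The computed value is a barrier of 27.3 kcal/mol in free energy (harmonic, 1 atm) above the separated molecules at ωB97M-V/def2-TZVP//B3LYP-D3(BJ)/def2-SVP in the gas phase. Treat the low modes differently and the same saddle point carries a barrier of 28.0 kcal/mol in free energy (low modes after Grimme, 1 atm) above the separated molecules at ωB97M-V/def2-TZVP//B3LYP-D3(BJ)/def2-SVP in the gas phase. There remains the standard state. The standard state of a free energy for dissolved species is the concentration at which every species is taken to be present, by convention one mole per litre, where a gas is referred to one atmosphere of pressure. Changing it alone leads to a barrier of 25.4 kcal/mol in free energy (harmonic, 1 M) above the separated molecules at ωB97M-V/def2-TZVP//B3LYP-D3(BJ)/def2-SVP in the gas phase.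

Now the starting point of the count. From where else can you count? Taking the other starting point yields a barrier of 20.2 kcal/mol in electronic energy above the complex of the two partners at ωB97M-V/def2-TZVP//B3LYP-D3(BJ)/def2-SVP in the gas phase. In free energy from the same complex you find a barrier of 22.4 kcal/mol in free energy (harmonic, 1 atm) above the complex of the two partners at ωB97M-V/def2-TZVP//B3LYP-D3(BJ)/def2-SVP in the gas phase. How far apart do the two zeros lie on the level of the geometries? There, counted from the complex of the two partners the barrier in electronic energy at B3LYP-D3(BJ)/def2-SVP in the gas phase is 8.5 kcal/mol higher than counted from the separated molecules. One caution: in a basis of this size each partner borrows the other's basis functions once the two are close, which lowers the complex and the transition state by a few kcal/mol against the separated molecules (basis-set superposition).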